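The question is which bonds are made and broken in the step `[H]/N=C/[O:1][CH:2]1C[CH2:5]1>>[H]/N=C/[O+:1]=[C-:2]C[CH3:5]`, and what barrier it has in each of two calculations on the same geometries. C5-H2 has to be made, C2-H2 and C2-C5 have to be broken, and O1-C2 rises to a double bond. What is called its class here: steps of two public data sets, computed anew, whose bonds form, break and change in order between the same elements and in the same pattern as this one's.

The reactant `[H]/N=C/[O:1][CH:2]1C[CH2:5]1` is the cyclopropyl ester of formimidic acid. Its nitrogen bears a hydrogen and is joined by a double bond to the imine carbon, which bears a hydrogen of its own and is bonded to O1. O1 links that carbon to C2. C2 is a member of a three-membered carbon ring, whose other two members are C5 and an unlabelled methylene carbon. Besides O1 and its two ring neighbours, C2 bears H2. C5 is a methylene end with two hydrogens. H2 passes from C2 to C5 in this step. C2-C5 is a bond of the ring, so the ring opens as that bond breaks. In the product `[H]/N=C/[O+:1]=[C-:2]C[CH3:5]` the new C5-H2 bond has made C5 a methyl carbon, which ends an ethyl group on C2. C2 bears no hydrogen: it holds that ethyl group and a double bond to O1, and it carries a formal negative charge, while O1 carries a formal positive charge. The nitrogen, the imine carbon and their hydrogens are drawn unchanged. At the saddle point C2, H2 and C5 form a ring of three atoms, and O1-C2 lies outside it.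

The geometries come from B3LYP-D3(BJ)/def2-SVP; the barriers, electronic energies in the gas phase, count from the minimum at the reactant end of the path. -2.0 kcal/mol: by so much this step's barrier moves from M06-2X/def2-TZVP, 60.6 kcal/mol, to ωB97M-V/def2-TZVP, 58.6 kcal/mol. In its class, 223 steps computed alike, the same change comes to -0.8 kcal/mol in the median and to between -2.2 kcal/mol and -0.2 kcal/mol in eight of ten: this step lies inside that span. The barrier at M06-2X/def2-TZVP with the class's median added came within 1.4 kcal/mol of the barrier at ωB97M-V/def2-TZVP in eight of ten or more of these steps: allow for as much on a next step of the class. For this step too the sum came within the allowance: 59.8 kcal/mol, 1.2 kcal/mol from its barrier at ωB97M-V/def2-TZVP; with nothing added the two barriers lie 2.0 kcal/mol apart; this step is one of the 223 steps counted.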